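In `C[C:8]#[N+:5][O-:1].c1coc([C:3]#[N:9])n1>>C[c:8]1[n:5][o:1][c:3](-c2ncco2)[n:9]1`, the carbon C8 of the nitrile oxide `C[C:8]#[N+:5][O-:1]` carries a methyl group, and the carbon C3 of the nitrile `[N:9]#[C:3]c1ncco1` carries an oxazole ring. The step drawn here, read from left to right, is a 1,3-dipolar cycloaddition of a nitrile oxide to a nitrile. In the nitrile oxide the reacting atoms run in a chain from C8 through N5 to O1. C8 is joined to N5 by a triple bond, and N5 bears a formal positive charge. The terminal O1 is joined to N5 by a single bond and bears a formal negative charge. All three hydrogens of this molecule stand on the methyl carbon. In the nitrile, the cyano group consists of C3 and the terminal N9, joined by a triple bond. C3 is attached to the ring carbon that lies between the ring oxygen and the ring nitrogen of the oxazole. N9 bears no substituent and no formal charge. None of the bonds of the oxazole ring stands among those that change. Two bonds form, each between an end of one molecule and an end of the other. C8-N9 joins the carbon of the nitrile oxide to the nitrogen of the cyano group, and O1-C3 joins the oxygen of the nitrile oxide to the carbon of the cyano group. C8-N5 and N9-C3 are triple bonds on the left of the arrow and ring bonds on the right, each double in one Kekulé form. N5-O1 links the same two atoms on both sides, and no bond breaks. The product `C[c:8]1[n:5][o:1][c:3](-c2ncco2)[n:9]1` is an oxadiazole, whose new five-membered ring carries no formal charge. In it C8 bears the methyl group, C3 bears the oxazole ring, and N5, O1 and N9 bear no substituent. In this class two molecules meet at the saddle point; level, geometries and harmonic frequencies: B3LYP-D3(BJ)/def2-SVP; ideal gases, 298.15 K, 1 atm each; barriers count from the separated molecules. From electronic to Gibbs free energy a barrier adds three changes: zero-point energy, thermal enthalpy, and entropy times minus the temperature. In electronic energy 10.1 kcal/mol, in free energy 21.1 kcal/mol: this reaction's correction comes to +11.0 kcal/mol. The entropy term alone comes to +10.8 kcal/mol: at the saddle point two molecules move as one unit, and free motion has turned into vibration. Four in five of 56 counted reactions of the class show a correction from +11.7 kcal/mol to +13.6 kcal/mol, median +12.7 kcal/mol; here it lies under that range. Adding 12.7 kcal/mol to the electronic barrier of each of these reactions gave the one in free energy to within 1.0 kcal/mol in at least four cases in five: the margin to keep. This reaction's own sum, 22.8 kcal/mol, misses the computed 21.1 kcal/mol by 1.7 kcal/mol: outside the margin.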